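`C/[CH:9]=[CH:5]/[O:7][CH2:1][CH:3]=[CH2:4]`

Student: If I quote a barrier for this rearrangement, how far does the number depend on the level at which it is evaluated?

Tutor: Begin with the ring of atoms in which the bonds change. Six atoms take part: C1, C3, C4, C9, C5 and O7. In the starting ether `C/[CH:9]=[CH:5]/[O:7][CH2:1][CH:3]=[CH2:4]` they form an open chain. O7 holds the allyl methylene C1 on one side and the vinylic carbon C5 on the other, and the two ends of the chain, C4 and C9, are not bonded. To reach the aldehyde `C[C@@H:9]([CH2:4][CH:3]=[CH2:1])[CH:5]=[O:7]`, C9-C4 forms and O7-C1 breaks. The other four bonds of the chain change their order. C5-O7 rises to a double bond and C1-C3 rises to a double bond. C9-C5 drops to a single bond and C3-C4 drops to a single bond. C9, which carries the methyl group, becomes a stereocentre in the aldehyde. At the saddle point the six reacting atoms close a ring, and the calculation finds that ring as a chair.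

Now to the energies, and a convention is needed for them: the level is B3LYP-D3(BJ)/def2-SVP in the gas phase and the energies are given in electronic energy, unless something else is named; a barrier is counted from the reactant at its lowest located minimum. The saddle point and the minima on both sides were optimised at that level alone, and every other level is a single point on those same structures. How high is the climb from the ether to the chair? The calculation gives a 27.3 kcal/mol barrier in electronic energy above the reactant at its lowest located minimum at B3LYP-D3(BJ)/def2-SVP in the gas phase.

What do the other levels make of the same saddle point? Keep the functional and change the basis set, and the calculation gives a 25.4 kcal/mol barrier in electronic energy above the reactant at its lowest located minimum at B3LYP-D3(BJ)/def2-TZVP//B3LYP-D3(BJ)/def2-SVP in the gas phase. Go back to the basis set of the optimisation and change the functional, and the result is a 30.0 kcal/mol barrier in electronic energy above the reactant at its lowest located minimum at PBE0-D3(BJ)/def2-SVP//B3LYP-D3(BJ)/def2-SVP in the gas phase. The next functional yields a 33.9 kcal/mol barrier in electronic energy above the reactant at its lowest located minimum at ωB97X-D/def2-SVP//B3LYP-D3(BJ)/def2-SVP in the gas phase. The remaining one yields a 34.2 kcal/mol barrier in electronic energy above the reactant at its lowest located minimum at ωB97M-V/def2-SVP//B3LYP-D3(BJ)/def2-SVP in the gas phase.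

How does the energy of the aldehyde against the ether come out? At the level of the optimisation the calculation gives a reaction energy of -16.5 kcal/mol in electronic energy between the separate, relaxed molecules of the two sides at B3LYP-D3(BJ)/def2-SVP in the gas phase. With the other basis set it gives a reaction energy of -16.5 kcal/mol in electronic energy between the separate, relaxed molecules of the two sides at B3LYP-D3(BJ)/def2-TZVP//B3LYP-D3(BJ)/def2-SVP in the gas phase. The three other functionals come next, in the order used above. One gives a reaction energy of -17.5 kcal/mol in electronic energy between the separate, relaxed molecules of the two sides at PBE0-D3(BJ)/def2-SVP//B3LYP-D3(BJ)/def2-SVP in the gas phase. The second gives a reaction energy of -18.4 kcal/mol in electronic energy between the separate, relaxed molecules of the two sides at ωB97X-D/def2-SVP//B3LYP-D3(BJ)/def2-SVP in the gas phase. The third gives a reaction energy of -17.6 kcal/mol in electronic energy between the separate, relaxed molecules of the two sides at ωB97M-V/def2-SVP//B3LYP-D3(BJ)/def2-SVP in the gas phase.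

That leaves your question itself: how far does each change of level move the barrier? According to the calculation, going from B3LYP-D3(BJ)/def2-SVP to B3LYP-D3(BJ)/def2-TZVP//B3LYP-D3(BJ)/def2-SVP, in electronic energy in the gas phase, lowers the barrier, counted from the reactant at its lowest located minimum, by 1.8 kcal/mol. For the functionals, going from B3LYP-D3(BJ)/def2-SVP to PBE0-D3(BJ)/def2-SVP//B3LYP-D3(BJ)/def2-SVP, in electronic energy in the gas phase, raises the barrier, counted from the reactant at its lowest located minimum, by 2.7 kcal/mol. Likewise, going from B3LYP-D3(BJ)/def2-SVP to ωB97X-D/def2-SVP//B3LYP-D3(BJ)/def2-SVP, in electronic energy in the gas phase, raises the barrier, counted from the reactant at its lowest located minimum, by 6.6 kcal/mol. And finally, going from B3LYP-D3(BJ)/def2-SVP to ωB97M-V/def2-SVP//B3LYP-D3(BJ)/def2-SVP, in electronic energy in the gas phase, raises the barrier, counted from the reactant at its lowest located minimum, by 7.0 kcal/mol.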